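`FC(F)(F)[C:9]#[N+:4][O-:2].CO[C:5]1=[CH:7]CCCC1=O`

Take your pencil and mark the ring of five atoms in which the bonds change: C9, N4, O2, C5 and C7. Three of them, C9, N4 and O2, stand in a row in one molecule; C5 and C7 are a bonded pair in the other. Here is the reaction as drawn, with those labels on the atoms: `FC(F)(F)[C:9]#[N+:4][O-:2].CO[C:5]1=[CH:7]CCCC1=O>>CO[C@@:5]12C(=O)CCC[C@@H:7]1[C:9](C(F)(F)F)=[N:4][O:2]2`. As drawn, from left to right, this step is a 1,3-dipolar cycloaddition of a nitrile oxide to an alkene.

Let us read the two molecules. In `FC(F)(F)[C:9]#[N+:4][O-:2]`, C9 carries the trifluoromethyl group and is drawn with a triple bond to N4; N4 has a formal positive charge, and O2, bonded to N4, has a formal negative charge. In `CO[C:5]1=[CH:7]CCCC1=O`, a ring of six carbons holds a ketone group, C5 carries the methoxy group and stands beside the ketone carbon, and C5 has a double bond to C7, which bears one hydrogen.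

Now read the product, `CO[C@@:5]12C(=O)CCC[C@@H:7]1[C:9](C(F)(F)F)=[N:4][O:2]2`. What must happen? Two bonds form, C9-C7 and O2-C5. C7-C5 drops to a single bond. C9-N4 is drawn as a double bond in the product, and O2-N4 is drawn single on both sides.

Two conventions go with the path. For the energies, what follows is electronic energy at B3LYP-D3(BJ)/def2-SVP in the gas phase, with each barrier counted from the complex of the two partners, wherever nothing else is named. For the bonds, bond orders are Wiberg bond orders in the IAO basis and charges are IAO charges.

The path runs in one stage. Where does the transition state lie? The transition state lies at 18% of the stretch of the path in which the bonds change. Keep your eye on C9-C7 and O2-C5 there: once 18% of the stretch of the path in which the bonds change lies behind, the electronic energy at B3LYP-D3(BJ)/def2-SVP in the gas phase has come to 8.9 kcal/mol above the complex of the two partners; C9-C7 measures 2.22 Å (bond order 0.27), O2-C5 measures 2.72 Å (0.09). How high is that saddle point? You are looking at a barrier that comes to 8.9 kcal/mol in electronic energy above the complex of the two partners at B3LYP-D3(BJ)/def2-SVP in the gas phase. Beside it stands a barrier that comes to 12.9 kcal/mol in electronic energy above the complex of the two partners at ωB97M-V/def2-TZVP//B3LYP-D3(BJ)/def2-SVP in the gas phase.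

How far have the two forming bonds come at that point? At the transition state the two forming bonds stand, on average, at 19% of their change in bond order; under 40% counts as early and over 60% as late, so it is early; the per cent of the stretch measures something else, the place on the way. Which of the two has come further? At the transition state, C9-C7 is further along than O2-C5.

Do the two bonds change together, or one after the other? Along the path O2-C5 lags behind C9-C7. C9-C7 reaches half of its change at 30% of the stretch of the path in which the bonds change, and O2-C5 reaches half of its change at 72% of that stretch.

Look once more at C9-C7 and O2-C5: once 99% of the stretch of the path in which the bonds change lies behind, the electronic energy at B3LYP-D3(BJ)/def2-SVP in the gas phase has come to 34.7 kcal/mol below the complex of the two partners; C9-C7 measures 1.52 Å (bond order 0.98), O2-C5 measures 1.58 Å (0.78). From the point at 99% of that stretch the energy has 5.4 kcal/mol yet to fall to the minimum at the product end of the path. For the step as a whole, the calculation gives a -40.1 kcal/mol reaction energy in electronic energy between the minima at the two ends of the path at B3LYP-D3(BJ)/def2-SVP in the gas phase. On the same geometries the more reliable ωB97M-V/def2-TZVP gives this step a reaction energy of -51.9 kcal/mol.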